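`N#CC[C:9]#[N+:5][S-:7].C/[CH:8]=[N:4]/c1ccc(Cl)cc1>>C[C@@H:8]1[S:7][N:5]=[C:9](CC#N)[N:4]1c1ccc(Cl)cc1` is the cyanomethyl member and `FC(F)(F)[C:9]#[N+:5][S-:7].C/[CH:8]=[N:4]/c1ccc(Cl)cc1>>C[C@H:8]1[S:7][N:5]=[C:9](C(F)(F)F)[N:4]1c1ccc(Cl)cc1` is the trifluoromethyl member. The pair shown is made of two reactions of a single class: each time, from left to right as drawn, a 1,3-dipolar cycloaddition of a nitrile sulfide to an imine.

A single group separates the two members: the substituent on C9 is a cyanomethyl group in the cyanomethyl member and a trifluoromethyl group in the trifluoromethyl member. The left-hand side of each reaction holds two separate molecules. One is a nitrile sulfide, the chain C9, N5, S7, with a triple bond between C9 and N5, a positive formal charge on N5 and a negative formal charge on S7. The other is the same imine in both members, with a double bond between C8 and N4 and a chlorophenyl ring on N4. The right-hand side of each reaction holds one neutral molecule with a five-membered ring. Its ring atoms run in the order C8, S7, N5, C9, N4. Two bonds stand on the right-hand side that the left-hand side does not have: C9-N4 and S7-C8. C9-N5, drawn triple on the left, is drawn double on the right. N4-C8 drops to a single bond. On each side the varied group is bonded directly to C9, an atom whose bonds change: on the left-hand side C9 is the carbon end of the nitrile sulfide, and on the right-hand side it is the ring carbon between N4 and N5.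

The four reaction energies are electronic energies, computed for the gas phase; one definition serves both members: right-hand side less left-hand side, taken between the separate, relaxed molecules of the two sides; two reaction energies within 1.0 kcal/mol of each other are too close to call; otherwise the more negative one is named as the lower; the structures of reactants and products were optimised once, at B3LYP-D3(BJ)/def2-SVP, and both levels use them. At B3LYP/def2-SVP the cyanomethyl member shows a reaction energy of -35.3 kcal/mol, the trifluoromethyl member one of -36.8 kcal/mol: the trifluoromethyl member is lower in reaction energy by 1.5 kcal/mol. Taken at B3LYP-D3(BJ)/def2-SVP, the reaction energy is -46.9 kcal/mol in the cyanomethyl member's case and -47.1 kcal/mol in the trifluoromethyl member's: too close to call, the difference being 0.2 kcal/mol. Run the trifluoromethyl member's reaction forwards and the cyanomethyl member's backwards, on paper: the energy of that exchange is the trifluoromethyl member's reaction energy less the cyanomethyl member's. On going from B3LYP/def2-SVP to B3LYP-D3(BJ)/def2-SVP the reaction energy of the cyanomethyl member shifts by -11.6 kcal/mol, the one of the trifluoromethyl member by -10.3 kcal/mol; the difference reads -1.5 kcal/mol at B3LYP/def2-SVP and -0.2 kcal/mol at B3LYP-D3(BJ)/def2-SVP and so changes by 1.3 kcal/mol. For 71 counted pairs from 58 reactions of the class, signs aside, the median is 9.8 kcal/mol for a reaction energy's shift and 1.6 kcal/mol for a difference's change, and 2.1 kcal/mol bounds the change in eight pairs out of ten; for the 50 pairs that can be ranked at B3LYP/def2-SVP, the ranking at B3LYP-D3(BJ)/def2-SVP is the same in 41, reversed in 2 and too close to call in 7; the pairs counted for the class include this pair. For one more pair from the class, carry the difference at B3LYP/def2-SVP over unchanged; eight times out of ten the difference at B3LYP-D3(BJ)/def2-SVP lies within 2.1 kcal/mol of that; of the 50 ranked pairs the ranking survives in 41; for a single reaction energy the median shift is 9.8 kcal/mol: at least twice a difference's 1.6 kcal/mol; what is measured is the change of level, not the error of either level. The rule, applied to this pair, misses by 1.3 kcal/mol, within the 2.1 kcal/mol allowed; at B3LYP/def2-SVP the lower reaction energy belongs to the trifluoromethyl member; at B3LYP-D3(BJ)/def2-SVP the call is too close.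

How often such an estimate holds was counted on some computed cases of the class; for further cases it may hold less often.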